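What does the step `[CH:2]#[N+:7][NH-:1].CO/[CH:8]=[CH:9]/C>>CO[C@H:8]1[NH:1][N:7]=[CH:2][C@@H:9]1C` do to its atoms, and where does it stand in its class? On the left, the nitrile imine `[CH:2]#[N+:7][NH-:1]` has one hydrogen on its end carbon C2 and one on its end nitrogen N1, with a formal positive charge on the central N7 and a formal negative charge on N1, while the alkene `C/[CH:9]=[CH:8]/OC` has a methoxy group and one hydrogen on C8, and a methyl group and one hydrogen on C9. As drawn, from left to right, this step is a 1,3-dipolar cycloaddition of a nitrile imine to an alkene. On the right stands one molecule, `CO[C@H:8]1[NH:1][N:7]=[CH:2][C@@H:9]1C`, a five-membered ring of three carbons and two nitrogens with no formal charges. Two bonds are new there: C2-C9 joins C2 to the methyl-bearing carbon, and N1-C8 joins N1 to the methoxy-bearing carbon. C9-C8 drops to a single bond. C2-N7, triple on the left, is a double bond in the ring. C8 and C9 are both drawn as stereocentres.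

Reaction energies are differences between the separate, relaxed molecules of the two sides; the geometries come from B3LYP-D3(BJ)/def2-SVP and stay the same at both levels; the energies are electronic, in the gas phase. This step's reaction energy reads -62.8 kcal/mol at B3LYP-D3(BJ)/def2-SVP and -68.9 kcal/mol at ωB97M-V/def2-TZVP; that is a shift of -6.1 kcal/mol. Within the class, over 323 counted steps, the shift has its median at -5.1 kcal/mol; -6.4 kcal/mol to -2.9 kcal/mol holds eight of ten; this step is among those counted and lies inside that span. Given a further step of the class, take 5.1 kcal/mol off its reaction energy at B3LYP-D3(BJ)/def2-SVP to estimate the one at ωB97M-V/def2-TZVP, allowing 2.2 kcal/mol (how far the span above reaches from its median); what the margin covers is the shift's spread among the counted steps, not the error of either level. On this step: -62.8 kcal/mol less 5.1 kcal/mol gives -67.9 kcal/mol, where ωB97M-V/def2-TZVP gives -68.9 kcal/mol; 1.0 kcal/mol apart, inside the margin.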